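In `C/[N:9]=[C:6](\c1ccncc1)[O:3][c:7]1ccccc1` the reacting atoms make up a chain of four: C7, O3, C6 and N9. C6 is the imidate carbon: it has a single bond to O3, a double bond to N9 and, as third substituent, a pyridine ring joined through the ring carbon opposite the ring nitrogen. O3 links C6 to C7, and C7 is a carbon of an unsubstituted phenyl ring. N9 bears a methyl group besides its bond to C6. The step as drawn is `C/[N:9]=[C:6](\c1ccncc1)[O:3][c:7]1ccccc1>>C[N:9]([C:6](c1ccncc1)=[O:3])[c:7]1ccccc1`. The step drawn here, read from left to right, is a Chapman rearrangement.

Each side of the arrow holds one neutral molecule, and both have the same atoms, so the step is an isomerisation. At C7 the partner changes: the new bond C7-N9 forms and C7-O3 breaks. The phenyl ring passes from O3 to N9, and C6 stays bonded to both of these atoms. O3-C6 rises to a double bond and C6-N9 drops to a single bond. No ring forms or opens: the phenyl and pyridine rings, both six-membered, keep all their ring bonds, C6 stays attached to the pyridine ring, and N9 keeps its methyl group. The product `C[N:9]([C:6](c1ccncc1)=[O:3])[c:7]1ccccc1` is a tertiary amide, whose nitrogen N9 now bears three carbon substituents, the methyl group, C6 and C7, while O3 bears C6 alone as a carbonyl oxygen.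

Both barriers are electronic energies in the gas phase, counted from the reactant at its lowest located minimum, on geometries from B3LYP-D3(BJ)/def2-SVP. 0.0 kcal/mol: by so much this step's barrier moves from B3LYP-D3(BJ)/def2-SVP, 40.6 kcal/mol, to B3LYP-D3(BJ)/def2-TZVP, 40.6 kcal/mol. For that change the class's median is -0.5 kcal/mol over 117 steps computed alike; eight of ten lie between -1.8 kcal/mol and +0.1 kcal/mol; this step lies inside that span. Between B3LYP-D3(BJ)/def2-SVP and B3LYP-D3(BJ)/def2-TZVP the class's median move is small, -0.5 kcal/mol: on a next step of this class computed alike it is the allowance that counts: 1.3 kcal/mol around the barrier at B3LYP-D3(BJ)/def2-SVP with the median added, as in eight of ten or more of these steps. For this step the sum is 40.1 kcal/mol and the barrier at B3LYP-D3(BJ)/def2-TZVP 40.6 kcal/mol: 0.5 kcal/mol apart, within the allowance; with nothing added the two barriers lie 0.0 kcal/mol apart; this step is itself among the 117 steps counted.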